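What do you find on the reacting atoms of `C=C[C:4](C)=[C:7]=O.C1[CH:8]=[CH:6]1>>C=C[C@:4]1(C)[C:7](=O)[C@H:8]2C[C@@H:6]12`? The step drawn here, read from left to right, is a [2+2] cycloaddition of a ketene with an alkene to a cyclobutanone. Take the ketene, `C=C[C:4](C)=[C:7]=O`: C4 carries a vinyl group and a methyl group, and C7 stands between C4 and the oxygen, with a double bond on each side. And the alkene, `[CH:6]1=[CH:8]C1`? Its double bond, C8-C6, lies in a ring of three carbons closed by a methylene group, and C8 and C6 each carry one hydrogen. Which bonds change? Two bonds form: C4-C6 and C7-C8. C4-C7 drops to a single bond, and C8-C6 drops to a single bond. In the product, `C=C[C@:4]1(C)[C:7](=O)[C@H:8]2C[C@H:6]21`, you can count a ring of four carbons, C4, C7, C8 and C6, sharing C8-C6 with the ring of three, and C7 is the carbonyl carbon. The drawing fixes the configuration at C4, C6 and C8.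

No structure was relaxed in a solvent model: each such model acts on the gas-phase geometries as they are; barriers are heights above the separated molecules; the barriers told here are electronic energies, all at B3LYP-D3(BJ)/def2-SVP. The barrier of this step is 16.1 kcal/mol in the gas phase, 15.4 kcal/mol in a conductor-like polarizable continuum model of toluene, a shift of -0.7 kcal/mol with the change of medium. Looking at all 79 counted steps of this class, a median shift of -1.7 kcal/mol is found, and a span of -3.1 kcal/mol to -0.9 kcal/mol for eight of ten; this step, itself counted, lies above that span. Turning to a further step of this class, to get the barrier in the conductor-like model of toluene, take 1.7 kcal/mol off the one in the gas phase; the margin on that is 1.4 kcal/mol, the span's greatest distance from the median; that margin is on the change of medium alone; with 1.4 kcal/mol of margin on 1.7 kcal/mol, eight cases of ten share the sign of the shift, while its size runs from -3.1 kcal/mol to -0.9 kcal/mol. On the present step 16.1 kcal/mol less 1.7 kcal/mol comes out at 14.4 kcal/mol, beside 15.4 kcal/mol computed in the conductor-like model of toluene; the two lie 1.0 kcal/mol apart, inside the margin; had nothing been taken off, only 0.7 kcal/mol would lie between the two: this step is served better without the rule; a step past the span's end nearer the median may still be inside the margin, which goes by the longer side.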